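Look at the two molecules before you think about any energy. The first, `N#C[C:5]#[N+:2][O-:8]`, is a chain in which C5 is joined to N2 and N2 to O8. N2 is drawn with a positive formal charge and O8 with a negative one, and a cyano group sits on C5. The second, `C/[CH:9]=[CH:7]\Cl`, is an alkene with a methyl group on C9 and a chlorine on C7. What has to happen? C5-C9 forms and O8-C7 forms, and a ring closes in the product `C[C@@H:9]1[C:5](C#N)=[N:2][O:8][C@@H:7]1Cl`. C9-C7 drops to a single bond, and C5-N2 drops from a triple to a double bond.

How high would you put the climb from the drawings alone? A forecaster who saw only the structures reasoned that a dipole drawn as a straight chain should need only slight bending. It reasoned that the cyano group would ease the addition, and it thought that the two substituents on the alkene would take part of that ease back. For the reaction energy, the forecaster argued that trading two pi bonds for two sigma bonds should release a great deal of energy.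

Now you need a convention: unless something else is named, an energy here is an electronic energy at ωB97M-V/def2-TZVP on geometries from B3LYP-D3(BJ)/def2-SVP in the gas phase, and a barrier is counted from the separated molecules. For the saddle point the calculation finds a barrier of 14.8 kcal/mol in electronic energy above the separated molecules at ωB97M-V/def2-TZVP//B3LYP-D3(BJ)/def2-SVP in the gas phase. On that climb, the blind forecast of 12.0 kcal/mol for the barrier in electronic energy above the separated molecules at ωB97M-V/def2-TZVP//B3LYP-D3(BJ)/def2-SVP in the gas phase came out 2.8 kcal/mol too low. The far side of the step comes out as a reaction energy of -52.4 kcal/mol in electronic energy between the separate, relaxed molecules of the two sides at ωB97M-V/def2-TZVP//B3LYP-D3(BJ)/def2-SVP in the gas phase. The blind forecast of -45.0 kcal/mol for the reaction energy in electronic energy between the separate, relaxed molecules of the two sides at ωB97M-V/def2-TZVP//B3LYP-D3(BJ)/def2-SVP in the gas phase came out 7.4 kcal/mol too high.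

Is that the only correct figure for this saddle point? Go through the kinds of energy one by one. With the vibrational ground level counted in, going from electronic energy to electronic energy with zero-point energy at B3LYP-D3(BJ)/def2-SVP in the gas phase moves the barrier, counted from the separated molecules, by 0.3 kcal/mol, which counts as about the same. The next kind is the enthalpy, where you get a barrier of 14.6 kcal/mol in enthalpy above the separated molecules at ωB97M-V/def2-TZVP//B3LYP-D3(BJ)/def2-SVP in the gas phase.

The free energy of activation is the difference in free energy between the saddle point and its starting molecules, with thermal and entropy terms counted in at a stated temperature and standard state.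

For this step, going from electronic energy to free energy (harmonic, 1 atm) at B3LYP-D3(BJ)/def2-SVP in the gas phase raises the barrier, counted from the separated molecules, by 11.2 kcal/mol. What does the standard state do? At the other standard state the same harmonic treatment yields a barrier of 24.1 kcal/mol in free energy (harmonic, 1 M) above the separated molecules at ωB97M-V/def2-TZVP//B3LYP-D3(BJ)/def2-SVP in the gas phase. With the soft vibrations handled differently, you end at a barrier of 26.5 kcal/mol in free energy (low modes after Grimme, 1 atm) above the separated molecules at ωB97M-V/def2-TZVP//B3LYP-D3(BJ)/def2-SVP in the gas phase.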